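The bonds to make and break can be read from the drawing `Clc1ccc(C(c2ccc(Cl)cc2)[S@H+:2][SiH2-:3])cc1>>Clc1ccc(C(c2ccc(Cl)cc2)[S:2][SiH3:3])cc1`: Si3-H2 forms and S2-H2 breaks. As drawn, from left to right, this step is a shift of a hydrogen from sulfur to silicon in the Lewis adduct of a silylene with a single thiol molecule, the second half of the insertion into the S-H bond, computed in the gas phase.

What sits on the reacting atoms? S2 is bonded to H2, to Si3 and to a carbon that bears one other hydrogen and two benzene rings, each with a chlorine para to that carbon. Si3 holds two hydrogens of its own besides S2, and H2 becomes its third. The drawing puts a formal plus charge on S2 and a formal minus charge on Si3, and the product shows neither. No bond of the carbon or its rings changes as drawn.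

How long are the two bonds while H2 is in transit? The path opens with S2-H2 measuring 1.35 Å at the reactant end of the path. The saddle point shows lengths of 1.68 Å for Si3-H2 and 1.59 Å for S2-H2 at the transition state. The path closes with Si3-H2 measuring 1.49 Å at the product end of the path.

How far has each bond come at the saddle point? The bond orders are of Wiberg's kind, in the IAO basis and the charges are IAO charges, at B3LYP-D3(BJ)/def2-SVP. The calculation finds Si3-H2 with a bond order of 0.51 at the transition state and S2-H2 with a bond order of 0.47. Si3-H2 and S2-H2 are about equally far along at the transition state, with a synchronicity of 0.99 at the transition state.

The link between sulfur and silicon is drawn single on both sides. What order does it carry at this point? The optimised structure has Si3-S2 with a bond order of 0.76 at the transition state.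

Where does the saddle point lie between the two ends? The two forming and breaking bonds have made 54% of their change in bond order on average, and the saddle point is central. Is there a stop on the way? The path runs in one stage.

What do the computed charges make of the drawn plus and minus? The calculation places S2 with a charge of 0.20 e at the reactant end of the path beside Si3 with a charge of -0.07 e. Next to these stand S2 with a charge of -0.03 e at the transition state and Si3 with a charge of 0.16 e. For the moving hydrogen the pair is H2 with a charge of 0.10 e at the reactant end of the path and H2 with a charge of 0.06 e at the transition state.

What motion carries the system across? The saddle point has a single imaginary frequency of 819i cm-1. Si3-H2 makes up 41% of the stretching of the two forming and breaking bonds in the imaginary mode, and S2-H2 makes up 59% of the stretching of the two forming and breaking bonds in the imaginary mode.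

How high is the barrier? In what comes now, unless something else is named, barriers are counted from the minimum at the reactant end of the path and given in free energy (harmonic, 1 atm), in the gas phase, at ωB97X-D/def2-TZVP//B3LYP-D3(BJ)/def2-SVP. The calculation gives a 14.5 kcal/mol barrier at ωB97X-D/def2-TZVP//B3LYP-D3(BJ)/def2-SVP in the gas phase, in free energy (harmonic, 1 atm), above the minimum at the reactant end of the path.

Where does the step end? The path finishes with a -46.5 kcal/mol reaction energy at ωB97X-D/def2-TZVP//B3LYP-D3(BJ)/def2-SVP in the gas phase, in free energy (harmonic, 1 atm), between the minima at the two ends of the path.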